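Take `CC(=O)OC[C:9](=[CH2:8])[N-:2][N+:5]#[C:7]C>>CC(=O)OC[C:9]1=[N:2][N:5]=[C:7](C)[CH2:8]1`: the bond to make is C7-C8, and the bonds to rewrite are C9-C8, N2-C9 and C7-N5. As drawn, from left to right, this step is a 1,5-electrocyclisation of an N-vinyl nitrile imine. On the left stands an open chain of one molecule. Its end is a methylene carbon, C8, joined by a double bond to C9. C9 is bonded to N2, which carries a formal negative charge, and N2 is bonded to N5, which carries a formal positive charge. N5 is tied to C7 by a triple bond. On the right stands a neutral five-membered ring made of C9, N2, N5, C7 and C8, with the two nitrogens side by side. C7-C8 closes that ring, joining the methylene end of the chain to the carbon of the triple bond. No bond breaks outright as drawn. C9-C8 drops to a single bond. N2-C9 rises to a double bond. C7-N5 drops to a double bond. Both formal charges are gone on the product side. C7 carries a methyl group, C9 an acetoxymethyl group, and C8 two hydrogens. The acetoxymethyl group is an acetate ester, tied through its oxygen to a methylene carbon on C9. The two reaction energies told here are taken between the reactant and the product, each at its lowest located minimum, as the product side's energy less the reactant side's; throughout this class one molecule becomes another; energies, geometries and harmonic frequencies alike come from B3LYP-D3(BJ)/def2-SVP, gas phase. This step has an electronic reaction energy of -38.2 kcal/mol; with zero-point energy it stands at -37.0 kcal/mol: a correction of +1.2 kcal/mol. The correction is a change in zero-point energy, the energy that every vibration keeps even at absolute zero: as many molecules leave as entered, and what changes is how stiff the vibrations are. Class aside, over 14,077 computed steps in which one molecule becomes another, none larger than 26 non-hydrogen atoms, the correction has a median of 0.0 kcal/mol, and four in five lie between -0.9 kcal/mol and +1.8 kcal/mol; where no class is known, nothing is added to the electronic reaction energy; keep a margin of 1.8 kcal/mol. Set apart as this class, 133 counted steps show a median correction of +1.5 kcal/mol, with +1.2 kcal/mol to +1.7 kcal/mol for four in five; this step's own correction lies at the lower end of that range. For a further step of the class: add 1.5 kcal/mol to its electronic reaction energy to obtain the one with zero-point energy; margin 0.3 kcal/mol (how far that range reaches from its median); a margin here is on the correction alone, not on the reaction energy's own accuracy. On this step the coarser rule adds nothing: -38.2 kcal/mol against -37.0 kcal/mol computed, 1.2 kcal/mol apart, inside the coarser rule's margin of 1.8 kcal/mol. The class's rule, worked likewise: -38.2 kcal/mol plus 1.5 kcal/mol gives -36.7 kcal/mol, 0.3 kcal/mol from the computed -37.0 kcal/mol, inside the class's margin of 0.3 kcal/mol; the nearer estimate is the class's. On the same geometries the more reliable ωB97M-V/def2-TZVP gives this step an electronic reaction energy of -50.5 kcal/mol.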